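`CC(C)O[C:1](=[CH2:5])[N-:4][N+:3]#[C:7]c1ccccc1`

Which bonds between C5, C1, N4, N3 and C7 have to be made and broken in `CC(C)O[C:1](=[CH2:5])[N-:4][N+:3]#[C:7]c1ccccc1>>CC(C)O[C:1]1=[N:4][N:3]=[C:7](c2ccccc2)[CH2:5]1`?

The step drawn here, read from left to right, is a 1,5-electrocyclisation of an N-vinyl nitrile imine.

What does the reactant hold at these atoms? `[CH2:5]=[C:1]([N-:4][N+:3]#[C:7]c1ccccc1)OC(C)C` is an open chain of five reacting atoms, running C5, C1, N4, N3, C7. C5 is a methylene end, joined by a double bond to C1. C1 carries an isopropoxy group through its oxygen and a single bond to N4. N4 bears a formal negative charge and N3 a formal positive charge, and N3 is joined to C7 by a triple bond. C7, the other end of the chain, carries a phenyl group.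

What happens to the bonds of the chain? C7-C5 forms, and that joins the two ends, so a ring closes. C1-C5 drops to a single bond. N4-C1 rises to a double bond. C7-N3 drops to a double bond. N4-N3 is drawn as a single bond on both sides of the arrow. Every bond of the chain stays in place, so the drawing shows one bond made and none broken outright.

What is new in the product? `CC(C)O[C:1]1=[N:4][N:3]=[C:7](c2ccccc2)[CH2:5]1` is a neutral five-membered ring of C1, N4, N3, C7 and C5, with two carbon-nitrogen double bonds. The formal charges of the reactant are gone. C1 now bears the isopropoxy group beside its ring double bond to N4, C7 bears the phenyl group beside its ring double bond to N3, and C5 is a ring methylene between them, with both its hydrogens.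

The geometries come from B3LYP-D3(BJ)/def2-SVP; the barriers, electronic energies in the gas phase, count from the reactant at its lowest located minimum. This step's barrier is 16.8 kcal/mol at M06-2X/def2-TZVP and 11.7 kcal/mol at ωB97M-V/def2-TZVP: it moves by -5.1 kcal/mol. Eight of ten of the 100 steps of its class computed alike show a move between -5.1 kcal/mol and -3.7 kcal/mol, with a median of -4.1 kcal/mol: this step lies at the lower edge of that span. What to allow for on a next step of this class computed alike: 1.0 kcal/mol around the barrier at M06-2X/def2-TZVP with the class's median added, as in eight of ten or more of these steps. For this step the sum is 12.7 kcal/mol and the barrier at ωB97M-V/def2-TZVP 11.7 kcal/mol: 1.0 kcal/mol apart, within the allowance; without the median added the miss is 5.1 kcal/mol; this step is itself among the 100 steps counted.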